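Notes on one ring and one aldehyde, four paths. Start with the ring, `CO[c:5]1o[cH:1][cH:4][cH:7]1`. C5 carries the methoxy group and is bonded to the ring oxygen, giving it two oxygens. C1 is the other carbon on that ring oxygen and carries a hydrogen. C7 is bonded to C5, C4 is bonded to C1, and C4 and C7 are bonded to each other. The partner is `COC(=O)C[CH:6]=[O:8]`. C6 is the aldehyde carbon, double-bonded to O8. C6 also carries a methylene, and that methylene carries the ester group.

The two ends of each partner can pair in two ways, and two bonds form either way. The meta pairing is drawn as `CO[c:5]1o[cH:1][cH:4][cH:7]1.COC(=O)C[CH:6]=[O:8]>>COC(=O)C[C@@H:6]1[C@H:1]2O[C@:5](OC)([CH:7]=[CH:4]2)[O:8]1`. Here C1-C6 forms and C5-O8 forms, and C5 ends up with three oxygens. The ortho pairing is drawn as `CO[c:5]1o[cH:1][cH:4][cH:7]1.COC(=O)C[CH:6]=[O:8]>>COC(=O)C[C@@H:6]1[C@@:5]2(OC)O[C@H:1]([CH:4]=[CH:7]2)[O:8]1`. Here C5-C6 forms and C1-O8 forms, and C1 ends up with two oxygens. In both pairings C4-C7 rises to a double bond and C6-O8 drops to a single bond. Each pairing has an endo and an exo form, with the same bonds and a different name. The meta products are `COC(=O)C[C@H]1O[C@@]2(OC)C=C[C@@H]1O2` for endo and `COC(=O)C[C@H]1O[C@]2(OC)C=C[C@H]1O2` for exo.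

The forecaster reasoned that the methoxy group on C5 would push electron density through the ring and make C1 the most nucleophilic end. It thought that C5 with its two oxygens would best accept a bond to an electronegative atom. It reasoned that C6 would be the electrophilic end of the carbonyl and O8 the nucleophilic end. The forecaster argued that the meta pairing would match both polarities and that the ortho pairing would be a mismatch at both ends. It expected that both ortho barriers would lie well above both meta barriers. It also expected that exo would lie slightly below endo in each pairing, since the ester-carrying chain would then stay away from the ring and the methoxy group.

Unless the sentence names something else, read every energy as electronic energy at ωB97M-V/def2-TZVP on geometries from B3LYP-D3(BJ)/def2-SVP in the gas phase and every barrier as measured from the separated molecules. The blind forecast that the barriers would rise in the order the exo meta path, the endo meta path, the exo ortho path and the endo ortho path does not hold: in rising order of the barrier in electronic energy above the separated molecules at ωB97M-V/def2-TZVP//B3LYP-D3(BJ)/def2-SVP in the gas phase: the endo meta path, 11.8 kcal/mol; the exo meta path, 13.1 kcal/mol; the endo ortho path, 21.2 kcal/mol; the exo ortho path, 23.6 kcal/mol.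

Now the transition states, one at a time. By bond order is meant the Wiberg bond order in the IAO basis, at B3LYP-D3(BJ)/def2-SVP. The transition state is central in all four paths.

Start with the meta pairing. C1-C6 has made 68% of its change in bond order at the transition state of the endo meta path, and C5-O8 has made 28% of its change in bond order. The exo form makes the same two bonds: C1-C6 has made 65% of its change in bond order at the transition state of the exo meta path, and C5-O8 has made 27% of its change in bond order.

The ortho pairing puts C5-C6 and C1-O8 in play. In the endo form, C5-C6 has made 60% of its change in bond order at the transition state of the endo ortho path, and C1-O8 has made 42% of its change in bond order. Its exo partner reads this way: C5-C6 has made 58% of its change in bond order at the transition state of the exo ortho path, and C1-O8 has made 38% of its change in bond order.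

Back to the meta pair, whose two forms share their bonds and differ by name. The endo meta path is favoured over the exo meta path, of the paths computed, and the barrier in electronic energy above the separated molecules at ωB97M-V/def2-TZVP//B3LYP-D3(BJ)/def2-SVP in the gas phase of the endo meta path lies 1.3 kcal/mol below that of the exo meta path. Setting the same path beside the ortho forms, the barrier in electronic energy above the separated molecules at ωB97M-V/def2-TZVP//B3LYP-D3(BJ)/def2-SVP in the gas phase of the endo meta path lies 9.4 kcal/mol below that of the endo ortho path. Against the exo form of that pairing, the barrier in electronic energy above the separated molecules at ωB97M-V/def2-TZVP//B3LYP-D3(BJ)/def2-SVP in the gas phase of the endo meta path lies 11.8 kcal/mol below that of the exo ortho path. The series as a whole has a range of 11.8 kcal/mol between the lowest and the highest value of the barrier in electronic energy above the separated molecules at ωB97M-V/def2-TZVP//B3LYP-D3(BJ)/def2-SVP in the gas phase in the series.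

How evenly do the two forming bonds move at the transition state? In rising order of the synchronicity at the transition state: the endo meta path, 0.58, and the exo meta path, 0.58, about the same; the exo ortho path, 0.79, and the endo ortho path, 0.82, about the same.

A second reading of the meta barriers gives a barrier of 9.1 kcal/mol in electronic energy above the separated molecules at B3LYP-D3(BJ)/def2-SVP in the gas phase on the endo meta path and a barrier of 9.2 kcal/mol in electronic energy above the separated molecules at B3LYP-D3(BJ)/def2-SVP in the gas phase on the exo meta path. For the ortho pairing the same reading gives a barrier of 17.7 kcal/mol in electronic energy above the separated molecules at B3LYP-D3(BJ)/def2-SVP in the gas phase on the endo ortho path and a barrier of 20.8 kcal/mol in electronic energy above the separated molecules at B3LYP-D3(BJ)/def2-SVP in the gas phase on the exo ortho path.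

Now the two ends of each path, products against starting molecules. In rising order of the reaction energy in electronic energy between the separate, relaxed molecules of the two sides at ωB97M-V/def2-TZVP//B3LYP-D3(BJ)/def2-SVP in the gas phase: the exo meta path, -8.9 kcal/mol, and the endo meta path, -8.5 kcal/mol, about the same; the exo ortho path, -4.5 kcal/mol; the endo ortho path, -3.3 kcal/mol.

Does the reaction energy go along with the barrier here?

Among the four paths, in four of the five pairs that differ in both, the lower barrier in electronic energy above the separated molecules at ωB97M-V/def2-TZVP//B3LYP-D3(BJ)/def2-SVP in the gas phase goes with the lower reaction energy between the separate, relaxed molecules of the two sides, in the other one with the higher; in one further pair the barrier differs though the reaction energy does not.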